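`COC(=O)[C@:8]12[CH:4]=[CH:3][C@H:6]([CH2:5][CH2:7]1)[C:2](C#N)=[C:9]2C#N`

How do I read this step from its structures, and what can I carry from it to a further step of the same kind?

Look at the drawing, and at the groups around C8 and C6: `COC(=O)[C@:8]12[CH:4]=[CH:3][C@H:6]([CH2:5][CH2:7]1)[C:2](C#N)=[C:9]2C#N>>COC(=O)[c:8]1[cH:4][cH:3][cH:6][c:2](C#N)[c:9]1C#N.[CH2:5]=[CH2:7]`.

As drawn, from left to right, this step is a retro-Diels-Alder loss of an alkene from a bicyclooctadiene to an arene.

On the left stands one molecule. C8 carries the methyl ester group and no hydrogen, while C6 carries a single hydrogen. These two carbons are the bridgeheads, and three bridges of two carbons each run between them. One bridge is C4 and C3, joined by a double bond, each with one hydrogen. Another is C9 and C2, also joined by a double bond, each with a cyano group; C9 is bonded to C8, and C2 to C6. The third is C7 and C5, two methylene carbons joined by a single bond, with C7 bonded to C8 and C5 bonded to C6.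

On the right stand two molecules. One is a methyl benzoate whose benzene ring is made of six carbons: C8 with the ester group, C9 and C2 with the cyano groups, and C6, C3 and C4 with one hydrogen each. The other is ethene, made of C5 and C7.

Two bonds are gone on the product side: C8-C7 and C6-C5. C5-C7 rises to a double bond. Every bond on the right joins atoms that were already joined on the left.

The comparison is of electronic energies in the gas phase; one set of geometries, optimised at B3LYP-D3(BJ)/def2-SVP, serves both levels; each reaction energy is taken between the separate, relaxed molecules of the two sides. This step's reaction energy is 2.4 kcal/mol at B3LYP-D3(BJ)/def2-SVP and -3.5 kcal/mol at B3LYP-D3(BJ)/def2-TZVP; the shift is -5.9 kcal/mol; the two levels give the reaction energy opposite signs. In this class, with 149 steps counted, shifts run from -6.6 kcal/mol to -5.8 kcal/mol in eight cases of ten, with a median of -6.1 kcal/mol; among those counted, this step lies inside that span. On a further step of the class, its reaction energy at B3LYP-D3(BJ)/def2-SVP less 6.1 kcal/mol stands for the one at B3LYP-D3(BJ)/def2-TZVP, usually to within 0.5 kcal/mol (how far that span reaches from its median); that margin is on the change of level alone. This step by the rule: 2.4 kcal/mol less 6.1 kcal/mol comes to -3.7 kcal/mol, where B3LYP-D3(BJ)/def2-TZVP gives -3.5 kcal/mol; the two values lie 0.2 kcal/mol apart, inside the margin.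

How often such an estimate holds was counted on some computed cases of the class; for further cases it may hold less often.

This step's reaction energy is better taken from ωB97M-V/def2-TZVP, which on the same geometries gives +6.4 kcal/mol. In electronic energy the step is therefore uphill, not downhill.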